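Start with the groups at the reacting atoms, which you can read straight off the drawing: `C[B:4](C)[O:3][CH:9]=[CH2:5].CC(C)([N+](=O)[O-])[CH:1]=[O:6]>>CC(C)([N+](=O)[O-])[C@H:1]([CH2:5][CH:9]=[O:3])[O:6][B:4](C)C`. As drawn, from left to right, this step is an aldol addition of a boron enolate to an aldehyde over a ring of six in which boron passes from the enolate's oxygen to the aldehyde's.

What do you have on the left? The enolate, `[CH2:5]=[CH:9][O:3][B:4](C)C`, carries a boron with two methyl groups, B4, on its oxygen O3. Its carbon-carbon double bond runs from C9, the carbon that bears O3, out to a methylene end, C5. The aldehyde, `CC(C)([CH:1]=[O:6])[N+](=O)[O-]`, has its carbonyl between C1 and O6. Next to C1 stands a quaternary carbon with two methyl groups and a nitro group, its nitrogen drawn with a positive formal charge and one of its oxygens with a negative one. And on the right? One molecule, `C[B:4](C)[O:6][C@@H:1]([CH2:5][CH:9]=[O:3])C(C)(C)[N+](=O)[O-]`, in which C1 is a stereocentre, drawn with one configuration. Which bonds are new there? C5-C1 forms, joining the enolate's methylene end to the aldehyde's carbonyl carbon, and B4-O6 forms, placing boron on the former aldehyde oxygen. Which bond is gone? O3-B4 breaks. Among the bonds that remain, C9-O3 rises to a double bond, C5-C9 drops to a single bond, and O6-C1 drops to a single bond. C9 is now the carbon of a new aldehyde group, and C5 is a methylene between it and C1.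

Throughout this class two molecules become one; each reaction energy is the difference between the separate, relaxed molecules of the two sides: what the product side has, less what the reactant side has; a single level serves throughout, B3LYP-D3(BJ)/def2-SVP in the gas phase, for geometries and harmonic frequencies too. In electronic energy the reaction energy is -30.6 kcal/mol, with zero-point energy -27.2 kcal/mol: this step's correction comes to +3.4 kcal/mol. Zero-point energy is what vibrations hold even at absolute zero, and the correction is its change from the reactant side to the product side; one molecule made from two has more vibrations than the two had together. Class aside, over 30,156 computed steps in which two molecules become one, none larger than 28 non-hydrogen atoms, the correction has a median of +4.5 kcal/mol, and four in five lie between +3.4 kcal/mol and +5.6 kcal/mol; so the rule by the count of molecules reads, for a step of no known class: its electronic reaction energy plus 4.5 kcal/mol, with 1.1 kcal/mol as the margin. That margin comes from the classes counted, most of them cycloadditions, and holds less often outside them. Narrowed to this class (70 counted steps) the median correction is +4.2 kcal/mol and four in five fall between +3.3 kcal/mol and +4.8 kcal/mol; this step's own correction lies inside that range. To estimate the reaction energy with zero-point energy of a further step of this class, add 4.2 kcal/mol to its electronic reaction energy and allow a margin of 0.9 kcal/mol, that range's farthest reach from its median, which covers at least four in five of the counted steps; both margins are on the correction between the two kinds of energy, neither on the level's own error. For this step the estimate by the count of molecules is -26.1 kcal/mol, the computed value -27.2 kcal/mol: 1.1 kcal/mol away, inside the count's margin of 1.1 kcal/mol. By the class's median, -30.6 kcal/mol plus 4.2 kcal/mol, the estimate for this step is -26.4 kcal/mol: a gap of 0.8 kcal/mol to the computed -27.2 kcal/mol, inside the class's margin of 0.9 kcal/mol; of the two the class's rule lands nearer.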